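`C[C:9](=O)[O:8]/[CH:6]=[CH:2]\[CH:4]=[N:1]\c1ccccc1>>C[C:9](=O)[N:1](c1ccccc1)/[CH:4]=[CH:2]\[CH:6]=[O:8]`

`C[C:9](=O)[O:8]/[CH:6]=[CH:2]\[CH:4]=[N:1]\c1ccc([N+](=O)[O-])cc1>>C[C:9](=O)[N:1](c1ccc([N+](=O)[O-])cc1)/[CH:4]=[CH:2]\[CH:6]=[O:8]`

The pair shown is made of two reactions of a single class: from left to right as drawn, a 1,5-shift of an acyl group from oxygen to nitrogen each time.

The hydrogen member and the nitro member share one labelled skeleton: a chain of five atoms, O8, C6, C2, C4 and N1, with an acetyl group at one end and an aromatic ring on N1 at the other. On the left-hand side of each reaction, the acetyl carbon C9 is bonded to O8, C6 and C2 share a double bond, and C4 and N1 share a double bond. The left-hand side is thus an imine with an acetyl-bearing oxygen at the other end of its chain. On the right-hand side, C9 is bonded to N1, which is now an amide nitrogen, and O8 closes the chain as an aldehyde oxygen.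

The right-hand side has the new bond N1-C9, and O8-C9 is lost. Along the chain, C6-O8 rises to a double bond. C4-C2 rises to a double bond. N1-C4 drops to a single bond. C2-C6 drops to a single bond.

One group differs between the two members. The hydrogen member has a hydrogen on the ring carbon para to N1, and the nitro member has a nitro group on that carbon. The group has this place on both sides of the reaction. That ring carbon is neither an atom whose bonds change nor a neighbour of one: three ring bonds separate it from the ring carbon attached to N1.

What is compared throughout is the electronic reaction energy at B3LYP-D3(BJ)/def2-SVP; reactants and products keep their gas-phase structures, and the solvent model is applied to these in a single-point calculation; one definition serves both members: right-hand side less left-hand side, taken between the reactant and the product, each at its lowest located minimum; two reaction energies within 1.0 kcal/mol of each other are too close to call; otherwise the more negative one is named as the lower.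

In the gas phase the reaction energy of the hydrogen member is -2.5 kcal/mol and that of the nitro member -2.4 kcal/mol, 0.1 kcal/mol from each other: no lower member is named.

The hydrogen member's reaction energy in a conductor-like polarizable continuum model of acetonitrile amounts to -6.4 kcal/mol, the nitro member's to -3.5 kcal/mol: a difference of 2.9 kcal/mol, and the hydrogen member lies lower.

The difference, the nitro member's reaction energy less the hydrogen member's, is itself a reaction energy: that of a formal exchange, the nitro member's reaction run forwards and the hydrogen member's run backwards.

The step from the gas phase to the conductor-like model of acetonitrile changes the reaction energy of the hydrogen member by -3.9 kcal/mol and that of the nitro member by -1.1 kcal/mol; the difference between the two changes by 2.8 kcal/mol, from +0.1 kcal/mol to +2.9 kcal/mol.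

For this class the count runs over 168 pairs, which draw on 147 reactions: signs aside, the median is 2.0 kcal/mol for a reaction energy's shift and 1.1 kcal/mol for a difference's change, and 2.2 kcal/mol bounds the change in eight pairs out of ten; 107 pairs can be ranked in the gas phase, and in the conductor-like model of acetonitrile the ranking is unchanged in 82, reversed in 2 and lost, as too close, in 23; this pair was itself counted.

Given a further pair from this class, estimate the difference in the conductor-like model of acetonitrile by the one in the gas phase; eight times out of ten the two lie within 2.2 kcal/mol; of the 107 ranked pairs the ranking survives in 82; single reaction energies are shifted more, but less than twice as much: 2.0 kcal/mol against 1.1 kcal/mol in the median; the accuracy of the continuum model is not what these counts test.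

Carried over unchanged, this pair's difference would be off by 2.8 kcal/mol, outside the 2.2 kcal/mol allowed; the call is too close in the gas phase; in the conductor-like model of acetonitrile the lower reaction energy belongs to the hydrogen member.

How often such an estimate holds was counted on some computed cases of the class; for further cases it may hold less often.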